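Which groups sit on the reacting atoms? In the imine `[H]/[N:5]=[C:1](\C)C=C`, C1 carries a methyl group and a vinyl group and stands doubly bonded to N5, and N5 bears one hydrogen. In the amine `C[NH:6][CH3:2]`, N6 bears one hydrogen and two methyl groups, and the carbon of one of those methyl groups is C2.

The step as drawn is `[H]/[N:5]=[C:1](\C)C=C.C[NH:6][CH3:2]>>C=C[C:1](C)([NH:5][CH3:2])[NH:6]C`. Sorted by what happens to the bonds, this step stands with steps that start from two molecules, from a public data set, recomputed at one level, in which likewise two carbon-nitrogen bonds form, a carbon-nitrogen bond breaks and a carbon-nitrogen double bond becomes a single bond. For the class it counts which bonds change and which of them share an atom, nothing else in the molecules; no member has more than 10 non-hydrogen atoms.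

Which atom of the amine bonds to C1? N6 does: N6-C1 forms, at the carbon of the double bond.

What happens to the labelled methyl group? C2-N6 breaks and C2-N5 forms, which takes C2 off N6 and places it on N5.

What becomes of the double bond? C1-N5 drops to a single bond.

How are the reacting atoms joined at the saddle point? C1, N5, C2 and N6 form a ring of four atoms, in that order round it.

What is new in the product `C=C[C:1](C)([NH:5][CH3:2])[NH:6]C`? C1 is a saturated carbon holding both N5 and N6 alongside its methyl and vinyl groups, and each nitrogen bears one methyl group and one hydrogen.

B3LYP-D3(BJ)/def2-SVP, gas phase, for energies, geometries and harmonic frequencies alike; in this class two molecules meet at the saddle point, and both barriers count from the separated molecules. The energy that vibrations keep at absolute zero, the zero-point energy, differs between starting point and saddle point: that difference is added to the electronic barrier. With zero-point energy the barrier of this step reads 73.5 kcal/mol, in electronic energy 73.7 kcal/mol: they differ by the correction, -0.2 kcal/mol. 102 of this class's steps give a median correction of +1.2 kcal/mol; their middle four fifths span +0.1 kcal/mol to +1.9 kcal/mol; the step told here lies under that range. For a further step of the class: its electronic barrier plus 1.2 kcal/mol, margin 1.1 kcal/mol: enough in at least four of five counted steps. This step's own sum, 74.9 kcal/mol, misses the computed 73.5 kcal/mol by 1.4 kcal/mol: outside the margin.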